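The bonds to break and make are read from `CC(=O)c1ccc([C@H:4]2[CH:8]=[CH:2][CH2:6][S@:7](=O)[O:3]2)cc1>>CC(=O)c1ccc(/[CH:4]=[CH:8]/[CH:2]=[CH2:6])cc1.O=[S:7]=[O:3]`: C6-S7 and C4-O3 are the two that break, and they are the two ring bonds that tie the S7-O3 unit to the carbon chain. As drawn, from left to right, this step is a retro-hetero-Diels-Alder loss of sulfur dioxide from a sultine to a diene. The starting material is a six-membered ring of C4, C8, C2, C6, S7 and O3. C4 is bonded to O3, to C8, to one hydrogen and to a benzene ring that bears an acetyl group in the para position. C8 and C2 are the two carbons of the ring's double bond, each with one hydrogen. C6 is a methylene carbon between C2 and S7. S7 is bonded to C6 and O3 and carries a second oxygen by a double bond. C4 and S7 are both stereocentres as drawn. On the product side stand two separate molecules. The open chain is the diene: C8-C4 rises to a double bond, C6-C2 rises to a double bond, and C2-C8 drops to a single bond. C6 is now the terminal methylene of the chain. The double bond at C4 is drawn trans, with the benzene ring and C2 on opposite sides. The small molecule is sulfur dioxide, in which O3-S7 rises to a double bond, and S7 sits between O3 and the second oxygen. No bond joins two atoms that were apart: each bond that gains order links neighbours of the ring. Both levels are run on one set of geometries, from B3LYP-D3(BJ)/def2-SVP; reaction energies are differences between the separate, relaxed molecules of the two sides; the energies are electronic, in the gas phase. This step's reaction energy is 1.3 kcal/mol at B3LYP/def2-SVP and 9.0 kcal/mol at B3LYP-D3(BJ)/def2-SVP, a shift of +7.7 kcal/mol. Over 326 counted steps of this class, the same change of level shifts the reaction energy by +7.7 kcal/mol in the median, by +6.0 kcal/mol to +8.9 kcal/mol in eight of ten; among those counted, this step lies inside that span. For a further step in this class, the estimate of the reaction energy at B3LYP-D3(BJ)/def2-SVP is the value at B3LYP/def2-SVP plus 7.7 kcal/mol, with a margin of 1.7 kcal/mol, that span's farthest reach from its median; that margin is on the change of level alone. On this step 1.3 kcal/mol plus 7.7 kcal/mol gives 9.0 kcal/mol, which is the value computed at B3LYP-D3(BJ)/def2-SVP to the tenth.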